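`COC[C:7](=[C:9]=[O:1])[C:4](C)=[O:6].C[C:5]#[CH:3]>>COC[c:7]1[c:9](=[O:1])[cH:3][c:5](C)[o:6][c:4]1C`

`CC(C)[C:7]([C:4](C)=[O:6])=[C:9]=[O:1].C[C:5]#[CH:3]>>CC(C)[c:7]1[c:4](C)[o:6][c:5](C)[cH:3][c:9]1=[O:1]`

The two reactions drawn here belong to one class: read from left to right, each is a [4+2] cycloaddition of an alpha-oxoketene with an alkyne to a 4H-pyran-4-one.

In both reactions the alkyne is propyne, with a terminal carbon C3 and an internal carbon C5 that carries a methyl group. In both, the ketene holds the chain C7, C9, O1, and C7 also carries an acetyl group whose carbonyl atoms are C4 and O6. The same two bonds form in the methoxymethyl member and the isopropyl member: O6-C5 joins the acetyl oxygen to the internal alkyne carbon, and C9-C3 joins the ketene carbon to the terminal alkyne carbon. No bond breaks as drawn. In the drawn product, C4-C7 rises to a double bond, O6-C4 drops to a single bond, C7-C9 drops to a single bond, and C5-C3 is a double bond where the alkyne had a triple bond. The one group that differs stands on C7: methoxymethyl in the methoxymethyl member, isopropyl in the isopropyl member. C7 takes part in neither new bond; it is bonded to C9, an atom of the new bond C9-C3, and lies two bonds from O6 through C4. Each product is a six-membered ring holding one oxygen atom. In that ring, C9 bears the carbonyl oxygen O1, C4 and C5 bear methyl groups, C3 bears hydrogen, and C7 bears the varied group.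

For either member a barrier is the height above the separated molecules; at 1.0 kcal/mol or less a gap counts as too close to call; one set of geometries, from the gas phase, serves both media; the numbers compared are electronic energies at B3LYP-D3(BJ)/def2-SVP.

The methoxymethyl member comes to a barrier of 13.4 kcal/mol in the gas phase, the isopropyl member to one of 16.5 kcal/mol: the two lie 3.1 kcal/mol apart, and the methoxymethyl member has the lower barrier.

The methoxymethyl member's barrier stands at 15.7 kcal/mol and the isopropyl member's at 18.7 kcal/mol in a conductor-like polarizable continuum model of acetonitrile, a gap of 3.0 kcal/mol with the methoxymethyl member as the lower.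

Set against the gas phase, the conductor-like model of acetonitrile moves the methoxymethyl member's barrier by +2.3 kcal/mol and the isopropyl member's by +2.2 kcal/mol; taken as the isopropyl member's barrier less the methoxymethyl member's, the gap is +3.1 kcal/mol in the gas phase and +3.0 kcal/mol in the conductor-like model of acetonitrile, a move of 0.1 kcal/mol.

Among 299 counted pairs that 216 reactions of the class form, a gap moves by 0.4 kcal/mol in the median where a barrier moves by 2.6 kcal/mol (sizes alone), and by 0.7 kcal/mol or less in eight pairs of ten; 196 of the pairs have a gap that is called in the gas phase: in the conductor-like model of acetonitrile the order is kept in 170 of these, turned round in 2 and too close to call in 24; this pair is among those counted.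

If a further pair of this class is in question, the gap in the gas phase carries over to the conductor-like model of acetonitrile as it is, within 0.7 kcal/mol in eight cases of ten; against a gap's 0.4 kcal/mol, a barrier's own median move is 2.6 kcal/mol: twice as much or more; what is counted is what the change of medium does to a pair's gap, not the error of the continuum model.

With 0.1 kcal/mol, the move of this pair's gap lies within the allowance of 0.7 kcal/mol; the order of the two holds, with the methoxymethyl member the lower in the gas phase as in the conductor-like model of acetonitrile.

How often such an estimate holds was counted on some computed cases of the class; for further cases it may hold less often.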